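`O=[S:2]1(=O)[CH2:7][CH:4]=[CH:5][C@H:8]1F>>O=[S:2]=O.F/[CH:8]=[CH:5]\[CH:4]=[CH2:7]`

`O=[S:2]1(=O)[CH2:7][CH:4]=[CH:5][C@@H:8]1c1cccc(F)c1>>O=[S:2]=O.Fc1cccc(/[CH:8]=[CH:5]\[CH:4]=[CH2:7])c1`

The two reactions drawn here belong to one class: read from left to right, each is a cheletropic loss of sulfur dioxide from a 3-sulfolene to a diene.

The core is the same in both reactions: a five-membered ring of S2, C7, C4, C5 and C8, with two oxygens on the sulfur and a double bond between C4 and C5. C7 is a plain methylene bonded to the sulfur. C8, on the other side of the sulfur, carries one hydrogen and the one group that differs. In the fluoro member that group is a single fluorine atom, bonded straight to C8. In the 3-fluorophenyl member it is a benzene ring bonded to C8 through one ring carbon, with its fluorine meta to that link. Either way the group sits on an atom that gives up a bond in the reaction. The bonds C7-S2 and C8-S2 break, and no new bond forms between atoms that were apart. C7-C4 rises to a double bond, C5-C8 rises to a double bond, and C4-C5 drops to a single bond. The sulfur leaves with its two oxygens as sulfur dioxide. The other product is an open-chain diene running from C7 to C8, with the group still on C8 and cis to C4 across C5-C8.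

The zero of both barriers is the reactant at its lowest located minimum; both levels use one set of geometries, optimised at B3LYP-D3(BJ)/def2-SVP; at 1.0 kcal/mol or less a gap counts as too close to call; the kind of energy and the medium stay the same throughout: electronic energy, in the gas phase.

At B3LYP-D3(BJ)/def2-SVP one finds a barrier of 17.5 kcal/mol for the fluoro member and of 19.2 kcal/mol for the 3-fluorophenyl member; the fluoro member's is the lower by 1.7 kcal/mol.

At ωB97M-V/def2-TZVP, the fluoro member has a barrier of 31.9 kcal/mol and the 3-fluorophenyl member one of 34.7 kcal/mol; the gap is 2.8 kcal/mol, and the lower barrier is the fluoro member's.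

The barriers move by +14.4 kcal/mol for the fluoro member and by +15.5 kcal/mol for the 3-fluorophenyl member between B3LYP-D3(BJ)/def2-SVP and ωB97M-V/def2-TZVP: the gap (the 3-fluorophenyl member's barrier less the fluoro member's) goes from +1.7 kcal/mol to +2.8 kcal/mol and so moves by 1.1 kcal/mol.

With 438 pairs of 294 reactions of this class counted, 13.9 kcal/mol is the median size of a barrier's move and 0.6 kcal/mol that of a gap's; eight of ten gaps move by 1.2 kcal/mol or less; where the gap is called at B3LYP-D3(BJ)/def2-SVP, in 266 pairs, the order holds at ωB97M-V/def2-TZVP in 229, turns in none and is too close to call in 37; the class's count takes in this pair too.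

When a further pair of the class is taken up, carry the gap over from B3LYP-D3(BJ)/def2-SVP to ωB97M-V/def2-TZVP unchanged and allow 1.2 kcal/mol, which covers eight cases of ten; the barriers themselves move at least twice as far: 13.9 kcal/mol in the median against 0.6 kcal/mol; the 1.2 kcal/mol comes from the spread of the gaps' moves and says nothing of the error of either level.

This pair's gap moves by 1.1 kcal/mol, within the allowance of 1.2 kcal/mol; and the order stands: the lower barrier is the fluoro member's at B3LYP-D3(BJ)/def2-SVP and at ωB97M-V/def2-TZVP.

How often such an estimate holds was counted on some computed cases of the class; for further cases it may hold less often.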